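`C[SiH:8](C)[CH2:9]/[CH:7]=[CH:5]/c1cccc([N+](=O)[O-])c1>>C[SiH:8](C)[C@H:5](c1cccc([N+](=O)[O-])c1)[CH:7]=[CH2:9]`

`C[SiH:8](C)[CH2:9]/[CH:7]=[CH:5]/Oc1ccccc1>>C[SiH:8](C)[C@H:5](Oc1ccccc1)[CH:7]=[CH2:9]`

The pair shown is made of two reactions of a single class: from left to right as drawn, a 1,3-silyl shift of an allylsilane each time.

Same in both members: the silicon atom Si8 with its two methyl groups and its hydrogen, and the three-carbon chain of C9, C7 and C5. Each left-hand side is one molecule, an allylsilane: Si8 sits on the methylene end C9, C9-C7 is a single bond, and C7-C5 is a double bond. Each right-hand side is again one molecule, an isomer of the left-hand one: Si8 sits on C5, and C7 and C9 form a vinyl group on C5, with C9 as the terminal methylene. As drawn, C5 is a stereocentre on the right-hand side, bearing Si8, C7, a hydrogen and the varied group.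

Bond changes, the same for both members: Si8-C5 forms and Si8-C9 breaks. C9-C7 rises to a double bond, and C7-C5 drops to a single bond.

The one changed group is the substituent on C5. The 3-nitrophenyl member has a benzene ring bonded to C5 through a ring carbon, with the nitro group further off, meta to that attachment. The phenoxy member has an oxygen atom bonded to C5, and that oxygen carries the phenyl ring. On both sides of both members the group stays on C5, an atom whose bonds change: at one end of the double bond on the left, and on the carbon that bears Si8 on the right.

For both members the reaction energy is taken between the reactant and the product, each at its lowest located minimum, right-hand side less left-hand side; the four reaction energies are computed at B3LYP-D3(BJ)/def2-SVP for the gas phase; the structures of reactants and products were optimised once, at B3LYP-D3(BJ)/def2-SVP, and their harmonic frequencies come from that level too; a difference of 1.0 kcal/mol or less is too close to call; above that, the lower reaction energy is the more negative or less positive one; in the free energies the temperature is 298.15 K and each molecule is an ideal gas at 1 atm.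

The 3-nitrophenyl member's reaction energy in electronic energy amounts to 5.5 kcal/mol, the phenoxy member's to 4.0 kcal/mol; the difference comes to 1.5 kcal/mol, and the lower value belongs to the phenoxy member.

In free energy the 3-nitrophenyl member shows a reaction energy of 5.9 kcal/mol, the phenoxy member one of 4.5 kcal/mol; the difference comes to 1.4 kcal/mol, and the lower value belongs to the phenoxy member.

Subtracting the 3-nitrophenyl member's reaction energy from the phenoxy member's gives the energy of a formal exchange: the phenoxy member's reaction forwards, the 3-nitrophenyl member's backwards.

The shifts from electronic energy to free energy are +0.4 kcal/mol (the 3-nitrophenyl member) and +0.5 kcal/mol (the phenoxy member): the difference goes from -1.5 kcal/mol to -1.4 kcal/mol, a change of 0.1 kcal/mol.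

Within the class (241 counted pairs from 183 reactions), by size, reaction energies shift by 0.4 kcal/mol in the median and differences change by 0.4 kcal/mol; eight in ten differences change by no more than 0.9 kcal/mol; of 133 pairs with a lower member in electronic energy, that member is still the lower in free energy in 111, the other one in none, and the call is too close in 22; that count includes this pair.

Looking ahead to the next pair of this class, carry the difference in electronic energy over unchanged; eight times out of ten the difference in free energy lies within 0.9 kcal/mol of that; the lower member stays the lower in 111 of 133 pairs that can be ranked; here the difference is no steadier than a single reaction energy, whose median shift is 0.4 kcal/mol against 0.4 kcal/mol; what is measured is the change of the kind of energy, not the error of the harmonic treatment.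

Carried over unchanged, this pair's difference would be off by 0.1 kcal/mol, within the 0.9 kcal/mol allowed; the ranking is the same both times: the phenoxy member lies lower in electronic energy and in free energy.

How often such an estimate holds was counted on some computed cases of the class; for further cases it may hold less often.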